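Bonds made and broken in `CC(C)[C@@H]1[C@@H]([N+](=O)[O-])[C@H:8]2[CH:6]=[CH:7][C@@H:1]1[N:4]=[N:9]2>>CC(C)[C@@H]1[C@@H]([N+](=O)[O-])[CH:8]=[CH:6][CH:7]=[CH:1]1.[N:4]#[N:9]`: C1-N4 and N9-C8 break, and no bond forms between atoms that started apart. As drawn, from left to right, this step is a retro-Diels-Alder loss of dinitrogen from the bicyclic adduct of an azine and an alkene.

Reactant first: a bicycle with C1 and C8 as bridgeheads, each bearing one hydrogen and joined by three two-atom bridges. These are N4 and N9, doubly bonded to each other; C7 and C6, the alkene carbons; and a saturated pair of ring carbons. C1 is bonded to N4, C7 and the ring carbon carrying the isopropyl group. C8 is bonded to N9, C6 and the ring carbon carrying the nitro group. Any two bridges taken with C1 and C8 make a six-membered ring. N4 and N9 leave as dinitrogen, and N4-N9 rises to a triple bond. The carbon product is a cyclohexadiene: C1-C7 and C8-C6 rise to double bonds, C6-C7 drops to a single bond, and C1 and C8 each now bear one hydrogen and two ring carbons.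

The geometries come from B3LYP-D3(BJ)/def2-SVP; the barriers, electronic energies in the gas phase, count from the reactant at its lowest located minimum. 7.6 kcal/mol at M06-2X/def2-TZVP, 8.7 kcal/mol at ωB97M-V/def2-TZVP: this step's barrier moves by +1.1 kcal/mol between the two. Its class, 376 steps computed alike, has a median of +1.3 kcal/mol for that change, with eight of ten from +1.2 kcal/mol to +1.5 kcal/mol: this step lies under the lower end of that span. Take the barrier at M06-2X/def2-TZVP of a next step computed alike and add the median of its class; the barrier at ωB97M-V/def2-TZVP should lie within 0.2 kcal/mol of that: it held in eight of ten or more of these steps. Left as it stands, this step's 7.6 kcal/mol at M06-2X/def2-TZVP lies 1.1 kcal/mol from its barrier at ωB97M-V/def2-TZVP; the class's median added gives a sum of 8.9 kcal/mol, 0.2 kcal/mol away: within the allowance; the allowance is the longer of the span's two sides from the median, so a step beyond the end nearer the median can still lie within the allowance. This step is itself among the 376 steps counted.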